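Where on its path does the saddle point of this step lie, how does that go with the reaction energy, and does the step go with its class?

The groups on and next to the reacting atoms can be read off the reaction as drawn, `O=[C:3]1[CH2:8][C:1](c2cccc(F)c2)=[C:5](Cl)[CH2:7][O:2]1>>O=[C:3]=[O:2].Fc1cccc([C:1](=[CH2:8])[C:5](Cl)=[CH2:7])c1`. C1 carries a phenyl ring with a fluorine atom meta to the point of attachment, and C5 carries a chlorine atom; these two carbons are joined by the double bond of the ring. C3 carries a doubly bonded oxygen atom without a label and is bonded to the ring oxygen O2. C7 and C8 are methylene carbons: C7 stands between C5 and O2, and C8 stands between C1 and C3. The step drawn here, read from left to right, is a retro-hetero-Diels-Alder loss of carbon dioxide from a 3,6-dihydro-2-pyranone to a diene.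

The reactant `O=[C:3]1[CH2:8][C:1](c2cccc(F)c2)=[C:5](Cl)[CH2:7][O:2]1` is a six-membered ring of five carbon atoms and one oxygen atom. Going round it from the carbonyl carbon, the atoms are C3, C8, C1, C5, C7 and O2, and O2 is bonded back to C3. The products are carbon dioxide, `O=C=O`, and the diene `C=C(Cl)C(=C)c1cccc(F)c1`.

Two bonds break and none forms. C8-C3 breaks, and this bond has its methylene carbon attached to C1, the carbon with the fluorophenyl group. C7-O2 breaks, and this bond has its methylene carbon attached to C5, the carbon with the chlorine atom. C3 and O2 leave as carbon dioxide, with the unlabelled oxygen atom still on C3, and O2-C3 rises to a double bond. C8-C1 rises to a double bond. C5-C7 rises to a double bond. C1-C5 drops to a single bond. Each of the six ring bonds therefore changes.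

On the left, the ring holds one carbon-carbon double bond, C1-C5. On the right, the diene holds two, C8-C1 and C5-C7, joined through C1-C5. Its four carbons run C8, C1, C5, C7, with the two methylene carbons at the ends and the two substituted carbons inside. The bonds to chlorine and to the fluorophenyl group stand as drawn on both sides.

Counted from the minimum at the reactant end of the path, the energies are electronic, at B3LYP-D3(BJ)/def2-SVP in the gas phase; how far a bond has come is measured by the share made of its change in Wiberg bond order from end to end of the path. This step's barrier is 39.3 kcal/mol and its reaction energy -2.0 kcal/mol. The saddle point has C8-C3 at 1.73 Å (bond order 0.65) and C7-O2 at 2.23 Å (bond order 0.27). At the saddle point the two breaking bonds have come 52% of their way on the mean; its class, 409 steps computed alike, has a median of 53%, with eight of ten from 50% to 56%: this step lies inside that span. These steps split at their median reaction energy, -0.4 kcal/mol: the half with the lower reaction energies has its saddle points at a median of 53%, the other half at 54%: within a point of each other: in this class the two halves do not part; this step is of the half with the lower reaction energies. Three classes, computed alike and ordered by their median reaction energies, each with that median and, behind it, the median of how far the bonds have come at its saddle points: a 1,3-dipolar cycloaddition of a sulfine (a thiocarbonyl oxide) to an alkyne, 405 steps: -57.5 kcal/mol, 30%; a rearrangement of an isocyanide to a nitrile, 195 steps: -19.3 kcal/mol, 61%; this step's class, 409 steps: -0.4 kcal/mol, 53%. Over the steps of this step's class the bond in C8-C3's place is the further along at the saddle point in 0 of every 100, the one in C7-O2's place in 100; in 0 the two are level or no call can be made; in this step C7-O2 is the further along. In this step's class the bonds have come within 3 points of the class's median in eight of ten or more of the steps: so much to allow for on a next step of the class. At the more reliable ωB97M-V/def2-TZVP the median reaction energy for the 1,3-dipolar cycloaddition of a sulfine to an alkyne would be about -50 kcal/mol in place of -57.5 kcal/mol.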